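Notes to self, starting at the reactant end, with every bond still as drawn. The reactant is `C=C1NOC=C1N`, with labels `C=C1C(N)=[CH:1][O:6][NH:8]1`. It is a five-membered ring. Going round: the nitrogen N8, which carries a hydrogen, is bonded to the oxygen O6; O6 is bonded to the ring carbon C1; C1 is double-bonded to the carbon that bears the amino group; that carbon is bonded to the carbon with the exocyclic methylene group; and that one closes the ring back to N8.

The product is `C=C1C(N)=C[N@H+]1[O-]`, with labels `C=C1C(N)=[CH:1][N@H+:8]1[O-:6]`. Here the ring has four members, and O6 is outside it. O6 hangs on N8 alone and is drawn with a negative formal charge, while N8 keeps its hydrogen and is drawn with a positive one. The nitrogen-oxygen bond is there on both sides of the arrow. What changes is what C1 is attached to. N8-C1 forms. C1-O6 breaks. So C1 swaps its oxygen neighbour for the nitrogen next door, and the ring contracts by one atom.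

Questions to carry along the path. How high is the climb? Where on the path does the transition state lie? Do the two bond changes go in parallel, or does one go ahead of the other?

Two conventions, so I do not have to look them up again. On energies: barriers are counted from the minimum at the reactant end of the path; unless something else is named they are given in electronic energy, in the gas phase, at B3LYP-D3(BJ)/def2-SVP. On bonding: bond orders are Wiberg bond orders in the IAO basis.

Now walk the path. The thing to watch on the way up is the triangle of N8, C1 and O6: how close has N8 come to C1, and how does C1-O6 stand at that moment? In the calculation, 22% into the stretch of the path in which the bonds change, the electronic energy at B3LYP-D3(BJ)/def2-SVP in the gas phase stands at 77.0 kcal/mol above the minimum at the reactant end of the path; N8-C1 is 1.81 Å long (bond order 0.19), C1-O6 is 1.44 Å long (0.91).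

Next, the top. The climb for this ring contraction comes out as a barrier in electronic energy above the minimum at the reactant end of the path at B3LYP-D3(BJ)/def2-SVP in the gas phase that comes to 90.2 kcal/mol. A single-point check on the same geometries yields a barrier in electronic energy above the minimum at the reactant end of the path at ωB97M-V/def2-TZVP//B3LYP-D3(BJ)/def2-SVP in the gas phase that comes to 87.9 kcal/mol. As for its place, the transition state comes at 46% of the stretch of the path in which the bonds change.

Past the top, look at the same triangle again, this time with an eye on the oxygen: what is left of its tie to C1, and what does the contact from N8 to C1 look like by now? On the product side, 72% into the stretch of the path in which the bonds change, the electronic energy at B3LYP-D3(BJ)/def2-SVP in the gas phase stands at 84.7 kcal/mol above the minimum at the reactant end of the path; N8-C1 is 1.45 Å long (bond order 0.88), C1-O6 is 1.65 Å long (0.53).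

That leaves the question of sequence for the two bonds at C1. The midpoints of the two changes are worth noting side by side: N8-C1 is half changed at 38% of the stretch of the path in which the bonds change, and C1-O6 is half changed at 67% of that stretch. For the sequence itself, along the path N8-C1 changes before C1-O6.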